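`[CH3:5][OH:7].C[C@@H](C(F)F)[CH:8]=[O:1]`

Notes to self. C5 carries the hydroxyl oxygen O7, which holds H7, and C5 also holds H5. C8 is an aldehyde carbon with a double bond to O1. The carbon next to C8 bears a methyl group, a difluoromethyl group and a hydrogen. The step as drawn is `[CH3:5][OH:7].C[C@@H](C(F)F)[CH:8]=[O:1]>>[CH2:5]=[O:7].C[C@@H](C(F)F)[CH2:8][OH:1]`. The step drawn here, read from left to right, is an uncatalysed transfer of two hydrogens from an alcohol to a carbonyl group.

Reading the bonds: H5-C5 breaks and H5-C8 forms, while O7-H7 breaks and H7-O1 forms. C5-O7 rises to a double bond and C8-O1 drops to a single bond.

From these structures the forecaster reasoned that both hydrogens would shift within a single cyclic arrangement. It reasoned that no metal or acid would be there to polarise the carbonyl group. The forecaster argued that the developing negative charge on the oxygens would find no outside relief. It expected the barrier to carry that cost. For the energy of the exchange, the forecaster argued that alkyl substitution would stabilise a carbonyl group more than the corresponding alcohol. It reasoned that moving the carbonyl group onto the bare methylene end would cost energy. The forecaster judged that the difluoromethyl group would slightly destabilise the aldehyde and trim that cost. It expected an uphill step.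

Now the calculation. Energies are given in electronic energy at ωB97M-V/def2-TZVP//B3LYP-D3(BJ)/def2-SVP in the gas phase and a barrier is counted from the separated molecules, unless something else is named. The saddle point sits at a barrier that comes to 29.5 kcal/mol above the separated molecules, in electronic energy at ωB97M-V/def2-TZVP//B3LYP-D3(BJ)/def2-SVP in the gas phase. The blind forecast of 45.0 kcal/mol for the barrier in electronic energy above the separated molecules at ωB97M-V/def2-TZVP//B3LYP-D3(BJ)/def2-SVP in the gas phase lies 15.5 kcal/mol over the calculated value.

Next, the kinds of energy. Zero-point energy is the vibrational energy that a molecule keeps even at absolute zero. With that term included, the step has a barrier that comes to 27.4 kcal/mol above the separated molecules, in electronic energy with zero-point energy at ωB97M-V/def2-TZVP//B3LYP-D3(BJ)/def2-SVP in the gas phase. At B3LYP-D3(BJ)/def2-SVP in the gas phase, electronic energy with zero-point energy in place of electronic energy lowers the barrier, counted from the separated molecules, by 2.1 kcal/mol. Enthalpy comes next, with a barrier that comes to 26.2 kcal/mol above the separated molecules, in enthalpy at ωB97M-V/def2-TZVP//B3LYP-D3(BJ)/def2-SVP in the gas phase. At B3LYP-D3(BJ)/def2-SVP in the gas phase, enthalpy in place of electronic energy lowers the barrier, counted from the separated molecules, by 3.3 kcal/mol. Free energy brings a barrier that comes to 39.3 kcal/mol above the separated molecules, in free energy (harmonic, 1 atm) at ωB97M-V/def2-TZVP//B3LYP-D3(BJ)/def2-SVP in the gas phase. At B3LYP-D3(BJ)/def2-SVP in the gas phase, free energy (harmonic, 1 atm) in place of electronic energy raises the barrier, counted from the separated molecules, by 9.8 kcal/mol. Treating the low modes separately leaves a barrier that comes to 39.7 kcal/mol above the separated molecules, in free energy (low modes after Grimme, 1 atm) at ωB97M-V/def2-TZVP//B3LYP-D3(BJ)/def2-SVP in the gas phase. The change of standard state brings a barrier that comes to 37.4 kcal/mol above the separated molecules, in free energy (harmonic, 1 M) at ωB97M-V/def2-TZVP//B3LYP-D3(BJ)/def2-SVP in the gas phase. Both changes at once give a barrier that comes to 37.8 kcal/mol above the separated molecules, in free energy (low modes after Grimme, 1 M) at ωB97M-V/def2-TZVP//B3LYP-D3(BJ)/def2-SVP in the gas phase.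

Now the functionals and basis sets. Level after level on the same structures (the saddle point and the minima on both sides, from B3LYP-D3(BJ)/def2-SVP), the barrier in electronic energy above the separated molecules in the gas phase reads 20.4 kcal/mol at B3LYP-D3(BJ)/def2-SVP, 27.0 kcal/mol at M06-2X/6-31G(d), 22.5 kcal/mol at PBE0-D3(BJ)/def2-TZVP, 28.6 kcal/mol at ωB97X-D/def2-TZVP and 29.5 kcal/mol at ωB97M-V/def2-TZVP. Taking the comparisons one at a time, from B3LYP-D3(BJ)/def2-SVP to M06-2X/6-31G(d)//B3LYP-D3(BJ)/def2-SVP the barrier, counted from the separated molecules, rises by 6.6 kcal/mol; both barriers are in electronic energy in the gas phase. In the same way, from B3LYP-D3(BJ)/def2-SVP to PBE0-D3(BJ)/def2-TZVP//B3LYP-D3(BJ)/def2-SVP the barrier, counted from the separated molecules, rises by 2.1 kcal/mol; both barriers are in electronic energy in the gas phase. The third comparison: from B3LYP-D3(BJ)/def2-SVP to ωB97X-D/def2-TZVP//B3LYP-D3(BJ)/def2-SVP the barrier, counted from the separated molecules, rises by 8.2 kcal/mol; both barriers are in electronic energy in the gas phase.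

Last, where the step leads. The path shows a reaction energy of 3.8 kcal/mol between the minima at the two ends of the path, in electronic energy at ωB97M-V/def2-TZVP//B3LYP-D3(BJ)/def2-SVP in the gas phase. It also shows a reaction energy of 4.9 kcal/mol between the minima at the two ends of the path, in electronic energy at B3LYP-D3(BJ)/def2-SVP in the gas phase. The two sides show a reaction energy of 2.8 kcal/mol between the separate, relaxed molecules of the two sides, in electronic energy at ωB97M-V/def2-TZVP//B3LYP-D3(BJ)/def2-SVP in the gas phase. The blind forecast of 6.0 kcal/mol for the reaction energy in electronic energy between the separate, relaxed molecules of the two sides at ωB97M-V/def2-TZVP//B3LYP-D3(BJ)/def2-SVP in the gas phase lies 3.2 kcal/mol over the calculated value.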